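Which bonds have to break in `FC(F)(F)[c:3]1[n:9][n:6][n:4](Cc2ccccc2)[n:1]1>>FC(F)(F)[C:3]#[N+:1][N-:4]Cc1ccccc1.[N:9]#[N:6]`, and how far does the barrier of this step move from one kind of calculation to another?

C3-N9 and N4-N6 are the two bonds that have to break, and no bond forms between atoms that were unbonded in the reactant. The step drawn here, read from left to right, is a loss of dinitrogen from a 2,5-disubstituted tetrazole to a nitrile imine.

Let us take the reactant slowly. It is a five-membered ring of one carbon and four nitrogen atoms, joined in the order C3, N9, N6, N4, N1 and back to C3. C3 is the one ring carbon, and it bears the trifluoromethyl group. N4 bears a benzyl group, which is a methylene carbon joined to a phenyl ring. N1, N6 and N9 carry no substituent. Written with localised double bonds, the ring has C3-N1 and N6-N9 as its double bonds, and C3-N9, N4-N6 and N1-N4 as its single bonds.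

Now cut the two bonds. Breaking C3-N9 parts N9 from the ring carbon, and breaking N4-N6 parts N6 from the nitrogen that holds the benzyl group. The two cuts lie on either side of the N6-N9 pair, and that pair leaves as one molecule, dinitrogen, in which N6-N9 is a triple bond. What remains is an open chain with C3-N1 drawn as a triple bond, N1 carrying a formal positive charge and its neighbour N4 a formal negative charge. The trifluoromethyl group stays on C3 and the benzyl group stays on N4.

Barriers from the minimum at the reactant end of the path, in electronic energy, in the gas phase, on geometries optimised at B3LYP-D3(BJ)/def2-SVP. 44.8 kcal/mol at B3LYP-D3(BJ)/def2-SVP, 41.3 kcal/mol at B3LYP-D3(BJ)/def2-TZVP: this step's barrier moves by -3.5 kcal/mol between the two. The 40 steps of its class computed alike show -3.4 kcal/mol in the median for that change, eight of ten between -3.6 kcal/mol and -3.3 kcal/mol: this step lies inside that span. Add the class's median to a barrier at B3LYP-D3(BJ)/def2-SVP: in eight of ten or more of these steps the sum lay within 0.2 kcal/mol of the barrier at B3LYP-D3(BJ)/def2-TZVP; on a next step of the class allow for as much. This step's own sum, 41.4 kcal/mol, misses its barrier at B3LYP-D3(BJ)/def2-TZVP by 0.1 kcal/mol: within the allowance.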